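Student: How close can somebody get to this saddle point from the drawings alone, and what does the calculation say afterwards?

Let us begin with what the forecaster had on the desk. It saw the two reactants, `C[C:5](C)=[CH2:3]` and `C/[N:8]=[N:7]\[NH2:4]`, and the single product, `C/[N:8]=[N+:7](/[C:5](C)(C)[CH3:3])[NH-:4]`. It was also told which bonds change, at which level and in which medium the numbers were wanted, and what was asked. It saw no number of the calculation at all.

The drawings themselves say this. N7-C5 forms and H4-C3 forms, while N4-H4 breaks. C5-C3 drops to a single bond. In the product N7 carries a formal positive charge and N4 a formal negative charge, side by side, and C5 bears two methyl groups in addition to the methyl group made from C3 and the former H4. The reacting atoms H4, C3, C5, N7 and N4 close a ring of five at the saddle point.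

Now the reasoning. The forecaster pictured a hydrogen handed from nitrogen to carbon while the central nitrogen binds the alkene carbon. The forecaster thought the central nitrogen would be a weak nucleophile toward a plain alkene. It reasoned that a product with separated charges would cost energy where nothing surrounds the molecules. From this the forecaster concluded that the barrier should lie above that of an ordinary hydrogen-transfer step of this type. The forecaster argued that the separation of charge would have to be paid back by the new carbon-nitrogen bond, so that the transition state should be late. It inferred that the hydrogen would sit closer to carbon than to nitrogen at the saddle point, and it expected a short forming bond beside a clearly stretched breaking bond.

Next, the geometry from the calculation. The saddle point shows lengths of 2.13 Å for N7-C5 and 1.38 Å for H4-C3 and 1.31 Å for N4-H4 at the transition state. The guess that the hydrogen would sit closer to carbon than to nitrogen does not hold. For what follows, by bond order is meant the Wiberg bond order in the IAO basis, by charge the IAO charge, at B3LYP-D3(BJ)/def2-SVP on the data set's geometries. On the hydrogen and its two partners, the calculation gives a bond order of 0.43 for H4-C3 at the transition state and a bond order of 0.45 for N4-H4. On these two bonds: N4-H4 and H4-C3 are about equally far along at the transition state. For the carbon-nitrogen contact, the bond order of N7-C5 at the transition state, 0.30, is smaller than that of H4-C3, 0.43. Over the three bonds, on average the three forming and breaking bonds stand at 45% of their change in bond order at the transition state. For the two nitrogens the calculation gives a charge of 0.09 e on N7 and a charge of -0.40 e on N4.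

Only now do we need energies. A word on convention: energies are given in electronic energy at B3LYP-D3/TZVP in the gas phase, unless something else is named, and a barrier is counted from the separate reactants, each as the data set optimised it on its own. The energies are the RGD1 data set's own, at B3LYP-D3/TZVP; the set assigned the saddle point to this reaction with a trained classifier and reports no path followed from it at a DFT level; bond orders and charges are ours, at B3LYP-D3(BJ)/def2-SVP on the data set's geometries. For the forward direction the calculation gives a barrier of 27.6 kcal/mol in electronic energy at B3LYP-D3/TZVP in the gas phase (above the separate reactants, each as the data set optimised it on its own). Between the two sides it gives a reaction energy of -10.2 kcal/mol in electronic energy at B3LYP-D3/TZVP in the gas phase (between the molecules of the two sides, each as the data set optimised it on its own). For the way back it gives a 37.8 kcal/mol reverse barrier in electronic energy at B3LYP-D3/TZVP in the gas phase (above the product as the data set optimised it on its own).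

That leaves the items one by one. On the barrier: the blind forecast of 39.0 kcal/mol for the barrier in electronic energy at B3LYP-D3/TZVP in the gas phase (above the separate reactants, each as the data set optimised it on its own) came out 11.4 kcal/mol too high. On the position of the saddle point: the blind forecast that the transition state would be late does not hold: the transition state is central. On the forming bond to hydrogen: the blind forecast of 1.30 Å for H4-C3 at the transition state came out 0.08 Å too short, which counts as a hit. On the breaking bond to hydrogen: the forecast of 1.40 Å for N4-H4 came out 0.09 Å too long, which counts as a hit.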